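Question: for the step `N=[C:5]=[CH2:6].C[N:1](N)[C:7]#N>>[H]/N=[C:5](/[CH2:6][C:7]#N)[N:1](C)N`, which bonds change, where does the transition state lie on the path, how high is the barrier, and in what order do the bonds change?

Answer: the bonds change in a ring of four atoms, N1, C7, C6 and C5. Two molecules supply these atoms. In `C[N:1](N)[C:7]#N` the nitrogen N1 carries a methyl group, an amino group and the cyano carbon C7. In `N=[C:5]=[CH2:6]` the central carbon C5 has a double bond to the methylene end C6 and a double bond to a nitrogen that bears one hydrogen.

Now the drawn product, `[H]/N=[C:5](/[CH2:6][C:7]#N)[N:1](C)N`. In it C6 is joined to C7, so the cyano group sits on the former methylene end. C5 is joined to N1, so the methyl and amino groups reach C5 through N1. The double bond from C5 to its nitrogen remains as drawn.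

Reading the two sides against each other, two bonds form, C6-C7 and N1-C5. One bond breaks, N1-C7. C6-C5 drops to a single bond. The cyano carbon C7 exchanges N1 for C6 as its neighbour. N1 takes C5 as its new neighbour.

The drawn structures leave three things open. Where on the path does the transition state lie? How high is the barrier? Do C6-C7, N1-C5 and N1-C7 change together or one after the other?

Two conventions are needed to follow these bonds. The bond orders are of Wiberg's kind, in the IAO basis. Unless something else is named, an energy here is an electronic energy at B3LYP-D3(BJ)/def2-SVP in the gas phase, and a barrier is counted from the complex of the two partners.

Begin on the climb with three distances in the ring: the carbon pair C6-C7, the pair N1-C5, and N1-C7, the bond that is to break. At 26% of the stretch of the path in which the bonds change the electronic energy at B3LYP-D3(BJ)/def2-SVP in the gas phase is 42.9 kcal/mol above the complex of the two partners, with C6-C7 at 1.83 Å (bond order 0.47), N1-C5 at 2.38 Å (0.09), N1-C7 at 1.43 Å (0.96).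

Next comes the top of the climb, the place for the question of position. The transition state comes at 42% of the stretch of the path in which the bonds change, and judged by how far the bond changes have come, the transition state is central. The height of this saddle point is the barrier of the step. For it the calculation gives a barrier of 49.1 kcal/mol in electronic energy above the complex of the two partners at B3LYP-D3(BJ)/def2-SVP in the gas phase, and beside it stands a barrier of 51.7 kcal/mol in electronic energy above the complex of the two partners at ωB97M-V/def2-TZVP//B3LYP-D3(BJ)/def2-SVP in the gas phase.

How do the bonds of the ring stand against each other at the saddle point? At the transition state, C6-C7 is further along than N1-C7, and at the transition state, N1-C7 and N1-C5 are about equally far along.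

Then look again at the three distances of the ring, with N1 and its two bonds in view. At 50% of the stretch of the path in which the bonds change the electronic energy at B3LYP-D3(BJ)/def2-SVP in the gas phase is 46.8 kcal/mol above the complex of the two partners, with C6-C7 at 1.58 Å (bond order 0.84), N1-C5 at 1.98 Å (0.50), N1-C7 at 1.59 Å (0.68). The point at 50% of that stretch is not the path's end: its energy stands 83.4 kcal/mol above the minimum at the product end of the path. The step has a reaction energy in electronic energy between the minima at the two ends of the path at B3LYP-D3(BJ)/def2-SVP in the gas phase that comes to -36.6 kcal/mol.

What, finally, is the order of the bond changes? Along the path the bonds change in one stage. Along the path N1-C5 lags behind C6-C7, and along the path N1-C7 lags behind C6-C7. Along the path N1-C5 and N1-C7 change together. Each bond can be placed on the path by the point of its mid-change: C6-C7 reaches half of its change at 28% of the stretch of the path in which the bonds change, N1-C5 reaches half of its change at 54% of that stretch, and N1-C7 reaches half of its change at 54% of that stretch.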